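`CC[C:4]1=[CH:2][CH:3]=[CH:8][C@@H:1]1[Si:5](C)(C)C`

I start with what is drawn. C1 is a ring carbon that carries one hydrogen and the trimethylsilyl group, bound through Si5. Its ring neighbour C4 carries the ethyl group and no hydrogen. The ring has five carbons. C4 is double-bonded to C2, and C3 is double-bonded to C8. C8 is bonded to C1. That is the left side.

The step as drawn: `CC[C:4]1=[CH:2][CH:3]=[CH:8][C@@H:1]1[Si:5](C)(C)C>>CC[C@@:4]1([Si:5](C)(C)C)[CH:2]=[CH:3][CH:8]=[CH:1]1`

I read the right side next. C4 now carries both the ethyl group and Si5, and C1 keeps its hydrogen. So Si5-C1 breaks and Si5-C4 forms. C1-C8 and C2-C3 rise to double bonds. C4-C2 and C3-C8 drop to single bonds.

The step drawn here, read from left to right, is a [1,5]-sigmatropic shift of a silyl group around a cyclopentadiene ring.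

Before any number, I write down the forecast. The forecaster pictured Si5 bridging C1 and C4 in a single transition state. The path should then run in one stage. The forecaster reasoned that bonding spread over both carbons would let Si5-C1 and Si5-C4 change together. The forecaster expected the ethyl group on C4 to raise the barrier somewhat. The forecaster reasoned that the product would be the higher-energy isomer. The transition state should therefore be late.

Now I commit to the path and walk it from the reactant end. What follows is electronic energy at B3LYP-D3(BJ)/def2-SVP in the gas phase wherever nothing else is named, with each barrier counted from the minimum at the reactant end of the path. By bond order is meant the Wiberg bond order in the IAO basis, by charge the IAO charge.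

I watch Si5 and its two carbons, C1 and C4. At 2% of the stretch of the path in which the bonds change the electronic energy at B3LYP-D3(BJ)/def2-SVP in the gas phase is 7.0 kcal/mol above the minimum at the reactant end of the path, with Si5-C4 at 2.67 Å (bond order 0.06), Si5-C1 at 1.97 Å (0.72).

How many stages does the path have? The blind forecast that the path would run in one stage holds: the path has a single stage.

Where does the transition state lie? The transition state lies at 51% of the stretch of the path in which the bonds change. As for its position, the blind forecast that the transition state would be late does not hold: the two forming and breaking bonds have made 47% of their change in bond order at the transition state, on average: by that measure (under 40% early, over 60% late) it is central; where it lies on the way, in per cent of the stretch, is another measure.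

How high is the climb to that saddle point? The calculation arrives at a barrier in electronic energy above the minimum at the reactant end of the path at ωB97M-V/def2-TZVP//B3LYP-D3(BJ)/def2-SVP in the gas phase that comes to 15.0 kcal/mol. Beside it stands a barrier in electronic energy above the minimum at the reactant end of the path at B3LYP-D3(BJ)/def2-SVP in the gas phase that comes to 16.5 kcal/mol. The blind forecast of 17.0 kcal/mol for the barrier in electronic energy above the minimum at the reactant end of the path at B3LYP-D3(BJ)/def2-SVP in the gas phase was 0.5 kcal/mol too high, which counts as a hit.

Does Si5-C1 go ahead of Si5-C4, or do the two move as a pair? The blind forecast that the two bonds would change together along the path holds: along the path Si5-C1 and Si5-C4 change together. Si5-C1 reaches half of its change at 52% of the stretch of the path in which the bonds change, while Si5-C4 reaches half of its change at 53% of that stretch.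

I go on to the far side of the saddle point and check Si5-C4 and Si5-C1 once more. At 99% of the stretch of the path in which the bonds change the electronic energy at B3LYP-D3(BJ)/def2-SVP in the gas phase is 6.1 kcal/mol above the minimum at the reactant end of the path, with Si5-C4 at 1.98 Å (bond order 0.68), Si5-C1 at 2.60 Å (0.07).

At 99% of that stretch the path is not yet at its end: the energy there lies 2.7 kcal/mol above the minimum at the product end of the path. The calculation gives a reaction energy of 3.4 kcal/mol in electronic energy between the minima at the two ends of the path at B3LYP-D3(BJ)/def2-SVP in the gas phase.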